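`[BH3-:3][NH3+:8].C[C:2](C)=[N:1]c1ccc(Br)cc1>>[BH2:3][NH2:8].C[CH:2](C)[NH:1]c1ccc(Br)cc1`

`[BH3-:3][NH3+:8].C[C:2](C)=[N:1]c1c(F)c(F)c(F)c(F)c1F>>[BH2:3][NH2:8].C[CH:2](C)[NH:1]c1c(F)c(F)c(F)c(F)c1F`

As drawn, from left to right, either reaction is a transfer of two hydrogens from an amine borane to an imine.

The single change between the two structures lies in the group on N1 of the imine: the 4-bromophenyl member carries there a benzene ring with one bromine atom opposite the ring carbon bonded to N1, and the pentafluorophenyl member a benzene ring with a fluorine atom on each of its other five carbons. In either member that group is bonded directly to N1, an atom that gains a bond in the reaction, and N1 links it to C2, which gains one as well. Everything else is common to the two members. The amine borane has B3 joined to N8, with a formal negative charge on B3 and a formal positive charge on N8; each of these atoms bears three hydrogens, H3 among those on B3 and H8 among those on N8. In the imine, C2 bears two methyl groups and a double bond to N1. Two bonds break and two form. H8 passes from nitrogen to nitrogen: H8-N8 breaks and H8-N1 forms. H3 passes from boron to carbon: B3-H3 breaks and H3-C2 forms. C2-N1 drops to a single bond. No bond of the benzene ring forms or breaks. One product is common to both members: the aminoborane, with B3 bonded to N8, two hydrogens on each and no formal charges. The other is a secondary amine, in which N1 bears the former H8, the ring and C2, and C2 bears the former H3 and the two methyl groups.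

The barriers are told in electronic energy, in the gas phase; gaps of 1.0 kcal/mol or less are left uncalled; for either member a barrier is the height above the separated molecules; the geometries come from B3LYP-D3(BJ)/def2-SVP for both levels. The 4-bromophenyl member comes to a barrier of 5.3 kcal/mol at B3LYP-D3(BJ)/def2-SVP, the pentafluorophenyl member to one of 2.4 kcal/mol, a gap of 2.9 kcal/mol with the pentafluorophenyl member as the lower. At B3LYP-D3(BJ)/def2-TZVP the calculation gives 10.1 kcal/mol for the 4-bromophenyl member and 8.8 kcal/mol for the pentafluorophenyl member; the gap is 1.3 kcal/mol, and the lower barrier is the pentafluorophenyl member's. With the change of level the 4-bromophenyl member's barrier moves by +4.8 kcal/mol and the pentafluorophenyl member's by +6.4 kcal/mol; the pentafluorophenyl member's barrier less the 4-bromophenyl member's makes a gap of -2.9 kcal/mol before the change and of -1.3 kcal/mol after, a move of 1.6 kcal/mol. Across 77 counted pairs of 79 reactions in this class, a gap moves by 0.4 kcal/mol in the median where a barrier moves by 4.7 kcal/mol (sizes alone), and by 0.9 kcal/mol or less in eight pairs of ten; the order that is called at B3LYP-D3(BJ)/def2-SVP, in 45 pairs, stands at B3LYP-D3(BJ)/def2-TZVP in 36, is turned round in none and is too close to call in 9; this pair is one of those counted. For a further pair of this class, carry the gap over from B3LYP-D3(BJ)/def2-SVP to B3LYP-D3(BJ)/def2-TZVP unchanged and allow 0.9 kcal/mol, which covers eight cases of ten; a single barrier is another matter: its median move, 4.7 kcal/mol, is at least twice the gap's, 0.4 kcal/mol; the 0.9 kcal/mol comes from the spread of the gaps' moves and holds nothing of the error of either level. With 1.6 kcal/mol, the move of this pair's gap lies beyond the 0.9 kcal/mol that eight of ten keep; the order of the two holds, with the pentafluorophenyl member the lower at B3LYP-D3(BJ)/def2-SVP as at B3LYP-D3(BJ)/def2-TZVP.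

How often such an estimate holds was counted on some computed cases of the class; for further cases it may hold less often.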